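A: First thought on seeing `CC(=O)[C:5]1=[CH:1][S:2][C:7](C)(C)[CH:3]=[CH:6]1>>CC(=O)/[C:5]([CH:1]=[S:2])=[CH:6]/[CH:3]=[C:7](C)C`: the ring loses one bond, S2-C7, and everything else in it shifts along.

B: Walk me through the drawing.

A: The ring has six atoms. S2 sits between C1 and C7, C7 carries two methyl groups, and the acetyl group stands on C5. As drawn, from left to right, this step is a six-electron ring opening of a 2H-thiopyran, in which the bond from sulfur to the saturated ring carbon breaks, to an open-chain thiocarbonyl compound with a cis middle double bond.

B: Which other bonds change in the drawing?

A: S2-C1 rises to a double bond, and so do C7-C3 and C6-C5. C3-C6 and C5-C1 each drop to a single bond.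

B: What did the forecaster make of that trade?

A: The forecaster reasoned that a carbon-sulfur double bond would be a poor pi bond. It expected the open chain to sit somewhat above the ring in enthalpy. The forecaster thought the two methyl groups on C7 would favour the emerging alkene at that carbon and lower the barrier.

B: And the height of that barrier?

A: The forecaster inferred a figure from that picture of an opening that costs some enthalpy.

B: What about the look of the transition state?

A: The forecaster reasoned that an opening of this kind should have its transition state toward the product side. It expected the breaking bond to be well stretched by then, with a large and polarisable sulfur at one end.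

B: Now the calculation. Is there a saddle point for this step?

A: The optimised structure has a single imaginary frequency of 188i cm-1. The path runs in one stage.

B: How long is the breaking bond?

A: The two structures have S2-C7 at 1.87 Å at the reactant end of the path and S2-C7 at 2.75 Å at the transition state. The forecast of 2.35 Å for S2-C7 was 0.40 Å too short.

B: Turn to the energies.

A: For these, unless something else is named, barriers are counted from the minimum at the reactant end of the path and given in enthalpy, in the gas phase, at B3LYP-D3(BJ)/def2-TZVP//B3LYP-D3(BJ)/def2-SVP. From ring to open chain the calculation gives a reaction energy that comes to 20.4 kcal/mol between the minima at the two ends of the path, in enthalpy at B3LYP-D3(BJ)/def2-TZVP//B3LYP-D3(BJ)/def2-SVP in the gas phase.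

B: And the climb itself?

A: The saddle point stands at a barrier of 22.3 kcal/mol above the minimum at the reactant end of the path, in enthalpy at B3LYP-D3(BJ)/def2-TZVP//B3LYP-D3(BJ)/def2-SVP in the gas phase. The blind forecast of 30.0 kcal/mol for the barrier in enthalpy above the minimum at the reactant end of the path at B3LYP-D3(BJ)/def2-TZVP//B3LYP-D3(BJ)/def2-SVP in the gas phase was 7.7 kcal/mol too high.

B: Now the bonds at the saddle point. Fix the terms for me.

A: Here by bond order is meant the Wiberg bond order in the IAO basis, by charge the IAO charge, at B3LYP-D3(BJ)/def2-SVP. The breaking bond has a bond order of 0.21 for S2-C7 at the transition state.

B: And the three bonds drawn single in the reactant and double in the product?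

A: Those stand at a bond order of 1.66 for S2-C1 at the transition state, a bond order of 1.50 for C7-C3 and a bond order of 1.41 for C6-C5.

B: The two drawn double in the reactant and single in the product?

A: Those have a bond order of 1.35 for C3-C6 at the transition state and a bond order of 1.26 for C5-C1.

B: What do the two atoms of the breaking bond carry?

A: Sulfur carries 0.21 e on S2 at the reactant end of the path and -0.05 e on S2 at the transition state. The ring carbon carries -0.01 e on C7 at the reactant end of the path and 0.14 e on C7 at the transition state.

B: Where on the path does that place the saddle point?

A: S2-C7 stands at 81% of its change in bond order. The blind forecast that the transition state would be late holds: this is a late transition state. For steps of this kind the more reliable ωB97M-V/def2-TZVP puts the barrier about 8 kcal/mol higher than B3LYP-D3(BJ)/def2-TZVP does.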